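Bonds to make and break in `CO[C:4]([O:8][CH2:1][C:6](c1cccnc1)=[CH2:9])=[S:3]>>CO[C:4](=[O:8])[S:3][CH2:9][C:6](c1cccnc1)=[CH2:1]`: S3-C9 forms and O8-C1 breaks. As drawn, from left to right, this step is a [3,3] rearrangement of an O-allylic thiono compound to the S-allylic thiolo compound, drawn as one step. Note to self, reactant first. C4 is a thiocarbonyl carbon: it has a double bond to S3 and single bonds to O8 and to a methoxy group. O8 carries the methylene carbon C1, and C1 is joined to C6. C6 is an alkene carbon, with a double bond to the terminal methylene C9 and a pyridine ring attached through a ring carbon meta to the ring nitrogen. Reactant and product are isomers. The product is a carbonyl compound: C4-O8 rises to a double bond and S3-C4 drops to a single bond, with S3 now the link between C4 and the methylene carbon C9. Along the carbon chain, C1-C6 rises to a double bond and C6-C9 drops to a single bond. C1 is now the terminal methylene of the alkene, and C9 is the carbon between S3 and C6. One set of geometries, optimised at B3LYP-D3(BJ)/def2-SVP, serves both levels; each reaction energy is taken between the reactant and the product, each at its lowest located minimum; the comparison is of electronic energies in the gas phase. This step's reaction energy is -15.0 kcal/mol at M06-2X/def2-TZVP and -16.4 kcal/mol at ωB97M-V/def2-TZVP; the shift is -1.4 kcal/mol. Among the 344 steps counted for this class, the shift has a median of -1.4 kcal/mol, eight of ten from -1.8 kcal/mol to -1.1 kcal/mol; this step is among those counted and lies inside that span. Given a further step of the class, its reaction energy at M06-2X/def2-TZVP less 1.4 kcal/mol stands for the one at ωB97M-V/def2-TZVP; the margin is 0.4 kcal/mol, that span's farthest reach from its median; such a margin covers the move from one level to the other and says nothing of the error left at the second. Worked on this step, -15.0 kcal/mol less 1.4 kcal/mol makes -16.4 kcal/mol: the value at ωB97M-V/def2-TZVP, to the tenth.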